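Which bonds have to be made and which broken in `Cl[C:3]([CH:6]=[C:9]=[O:10])=[O:2].[CH2:5]=[O:8]>>Cl[C:3]1=[CH:6][C:9](=[O:10])[O:8][CH2:5][O:2]1`? As drawn, from left to right, this step is a [4+2] cycloaddition of an alpha-oxoketene with a carbonyl compound to a 1,3-dioxin-4-one. The new bonds are O2-C5 and C9-O8, each joining an oxygen of one molecule to a carbon of the other. No bond breaks outright, and no atom leaves either molecule. C3-O2 drops to a single bond, as do C6-C9 and C5-O8, while C3-C6 rises to a double bond. On the left, the alpha-oxoketene is a chain of three carbons: C3 carries chlorine and the carbonyl oxygen O2, C6 carries one hydrogen, and C9 is the ketene carbon, double-bonded to O10. Its partner is formaldehyde, with O8 double-bonded to C5, which bears two hydrogens. The product on the right is one molecule, and it holds a six-membered ring with two oxygen atoms. In it, C5 is a methylene carbon between O2 and O8, C9 is a carbonyl carbon bearing O10, and chlorine sits on C3. The comparison is of electronic energies in the gas phase; a reaction energy is the difference between the separate, relaxed molecules of the two sides; one set of geometries, optimised at B3LYP-D3(BJ)/def2-SVP, serves both levels. For this step the calculation gives a reaction energy of -21.0 kcal/mol at B3LYP/def2-SVP and of -24.5 kcal/mol at B3LYP-D3(BJ)/def2-SVP; that is a shift of -3.5 kcal/mol. For this class (473 counted steps), the same change of level shifts the reaction energy by -6.1 kcal/mol in the median, by -7.6 kcal/mol to -4.3 kcal/mol in eight of ten; this step, one of those counted, lies over that span. For a further step in this class, take 6.1 kcal/mol off the value at B3LYP/def2-SVP, and the result estimates its reaction energy at B3LYP-D3(BJ)/def2-SVP; the margin is 1.8 kcal/mol, as far as that span reaches from the median; it is the shift's spread that the margin measures: how near either level comes to the true value is another matter. For this step the rule yields -21.0 kcal/mol less 6.1 kcal/mol, that is -27.1 kcal/mol; the value computed at B3LYP-D3(BJ)/def2-SVP is -24.5 kcal/mol; 2.6 kcal/mol apart, outside the margin.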